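`C1CC1[C:4]#[N+:8][O-:3].N#C/[CH:5]=[CH:2]/Cl>>N#C[C@H:5]1[O:3][N:8]=[C:4](C2CC2)[C@@H:2]1Cl`

`C1CC1[C:4]#[N+:8][O-:3].CO/[CH:2]=[CH:5]/C#N>>CO[C@@H:2]1[C:4](C2CC2)=[N:8][O:3][C@H:5]1C#N`

One class holds both reactions shown: taken from left to right as drawn, either one is a 1,3-dipolar cycloaddition of a nitrile oxide to an alkene.

The chloro member and the methoxy member share one left-hand molecule, the cyclopropyl nitrile oxide, in which C4 carries the cyclopropyl group and is triply bonded to N8, and N8 bears O3, with formal charges on N8 and O3. They also share the cyano group on C5 of the alkene partner. The right-hand side of each member is a single molecule holding a ring of five atoms: O3, N8, C4, C2 and C5. The right-hand side has two new bonds, C4-C2 and O3-C5, in both members. C2-C5, a double bond on the left, drops to a single bond. C4-N8, triple on the left, is a double bond on the right, and the formal charges on N8 and O3 are gone. No pair of atoms bonded on the left is parted on the right. The one group that is changed stands on C2: a chlorine atom in the chloro member, a methoxy group, bonded through its oxygen, in the methoxy member. On the left C2 is an alkene carbon; on the right it is a ring carbon bonded to C4 and C5. On both sides the group sits directly on an atom whose bonds change.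

Gas phase and electronic energy are common to the four reaction energies; the structures of reactants and products were optimised once, at B3LYP-D3(BJ)/def2-SVP, and both levels use them; a difference of 1.0 kcal/mol or less is too close to call; above that, the lower reaction energy is the more negative or less positive one; one definition serves both members: right-hand side less left-hand side, taken between the separate, relaxed molecules of the two sides.

The chloro member has a reaction energy of -36.8 kcal/mol at B3LYP-D3(BJ)/def2-SVP, the methoxy member one of -29.0 kcal/mol; the chloro member's reaction energy is the lower of the two, by 7.8 kcal/mol.

The reaction energies at ωB97M-V/def2-TZVP are -44.0 kcal/mol (the chloro member) and -37.2 kcal/mol (the methoxy member): the chloro member is lower in reaction energy by 6.8 kcal/mol.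

The difference, the methoxy member's reaction energy less the chloro member's, is what a formal exchange would cost or give: the methoxy member's reaction forwards together with the chloro member's backwards.

The step from B3LYP-D3(BJ)/def2-SVP to ωB97M-V/def2-TZVP changes the reaction energy of the chloro member by -7.2 kcal/mol and that of the methoxy member by -8.2 kcal/mol; the difference between the two changes by 1.0 kcal/mol, from +7.8 kcal/mol to +6.8 kcal/mol.

In this class, where 865 pairs of 961 reactions are counted, one reaction energy shifts by 7.1 kcal/mol and a pair's difference by 0.5 kcal/mol (median sizes); in eight pairs out of ten the difference changes by 1.1 kcal/mol at most; a lower member can be named at B3LYP-D3(BJ)/def2-SVP in 624 pairs: at ωB97M-V/def2-TZVP the same member is lower in 542, the other in none, and the call is too close in 82; this pair is part of that count.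

On a further pair from this class, no correction is applied: the difference at B3LYP-D3(BJ)/def2-SVP is taken over at ωB97M-V/def2-TZVP, and eight times out of ten that misses by 1.1 kcal/mol or less; the lower member stays the lower in 542 of 624 pairs that can be ranked; for a single reaction energy the median shift is 7.1 kcal/mol, two times the difference's 0.5 kcal/mol or more; what is measured is the change of level, not the error of either level.

The rule, applied to this pair, misses by 1.0 kcal/mol, within the 1.1 kcal/mol allowed; at B3LYP-D3(BJ)/def2-SVP as at ωB97M-V/def2-TZVP, the lower reaction energy belongs to the chloro member.

How often such an estimate holds was counted on some computed cases of the class; for further cases it may hold less often.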